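`ClC(Cl)(Cl)[C:9]([O:7][C@@H:1](c1cccnc1)[CH:8]=[CH2:5])=[NH:4]`

Six atoms make up the ring in which the bonds change at the saddle point, N4, C9, O7, C1, C8 and C5, in this step: `ClC(Cl)(Cl)[C:9]([O:7][C@@H:1](c1cccnc1)[CH:8]=[CH2:5])=[NH:4]>>ClC(Cl)(Cl)[C:9](=[O:7])[NH:4][CH2:5]/[CH:8]=[CH:1]\c1cccnc1`

What do the structures say happens in that ring? In the reactant, O7 joins C1 to C9, N4 is the imine nitrogen on C9, and C1 bears the pyridine ring beside the double bond between C8 and C5. N4-C5 forms and O7-C1 breaks. C9-O7 rises to a double bond and N4-C9 drops to a single bond. C1-C8 rises to a double bond and C8-C5 drops to a single bond. The trichloromethyl group stays on C9. As drawn, from left to right, this step is a [3,3]-sigmatropic rearrangement of an allylic imidate to an amide (the Overman type).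

Where do the structures of the calculation come from? The saddle point and the minima on both sides were optimised at B3LYP-D3(BJ)/def2-SVP. At the saddle point the ring is a chair. Every other level below is a single point on those structures.

How high is the barrier, and what is the reaction energy? What follows is electronic energy at B3LYP-D3(BJ)/def2-SVP in the gas phase wherever nothing else is named, with each barrier counted from the reactant at its lowest located minimum. The calculation gives a 26.8 kcal/mol barrier at B3LYP-D3(BJ)/def2-SVP in the gas phase, in electronic energy, above the reactant at its lowest located minimum. The overall step comes with a -22.7 kcal/mol reaction energy at B3LYP-D3(BJ)/def2-SVP in the gas phase, in electronic energy, between the reactant and the product, each at its lowest located minimum.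

What stands at B3LYP/def2-SVP, on the same structures? A single point there gives a 33.4 kcal/mol barrier at B3LYP/def2-SVP//B3LYP-D3(BJ)/def2-SVP in the gas phase, in electronic energy, above the reactant at its lowest located minimum. For the overall step it gives a -18.6 kcal/mol reaction energy at B3LYP/def2-SVP//B3LYP-D3(BJ)/def2-SVP in the gas phase, in electronic energy, between the reactant and the product, each at its lowest located minimum.

And the dispersion term? At B3LYP-D3(BJ)/def2-SVP, in electronic energy, the D3(BJ) dispersion term lowers the barrier, counted from the reactant at its lowest located minimum, by 6.6 kcal/mol.

What does ωB97X-D/def2-SVP give on those structures? This single point yields a 35.2 kcal/mol barrier at ωB97X-D/def2-SVP//B3LYP-D3(BJ)/def2-SVP in the gas phase, in electronic energy, above the reactant at its lowest located minimum. The overall step comes with a -23.1 kcal/mol reaction energy at ωB97X-D/def2-SVP//B3LYP-D3(BJ)/def2-SVP in the gas phase, in electronic energy, between the reactant and the product, each at its lowest located minimum.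

And the shift against the geometry's own level? From B3LYP-D3(BJ)/def2-SVP to ωB97X-D/def2-SVP//B3LYP-D3(BJ)/def2-SVP the barrier, counted from the reactant at its lowest located minimum, rises by 8.4 kcal/mol; both barriers are in electronic energy in the gas phase.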